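`C1CO[B:6]([CH2:5][CH:7]=[CH2:3])O1.FC(F)C[CH:2]=[O:4]`

The bonds to make are C3-C2 and B6-O4, and the bond to break is C5-B6, in this reaction: `C1CO[B:6]([CH2:5][CH:7]=[CH2:3])O1.FC(F)C[CH:2]=[O:4]>>FC(F)C[C@@H:2]([CH2:3][CH:7]=[CH2:5])[O:4][B:6]1OCCO1`. The step drawn here, read from left to right, is an allylboration of an aldehyde. On the left stand two molecules. In the boron compound, B6 sits in a five-membered ring with two oxygens and a two-carbon bridge between them. Its third bond goes to C5, the methylene end of an allyl chain that runs from C5 through C7 to C3, with the double bond drawn between C7 and the terminal carbon C3. The other molecule is an aldehyde, with C2 double-bonded to O4. C2 also carries one hydrogen and a methylene that leads on to a difluoromethyl group. Alongside the bonds made and broken, C7-C5 rises to a double bond, while C3-C7 and O4-C2 each drop to a single bond. On the right stands one molecule. Its C2 is a stereocentre, drawn in one configuration, and bears hydrogen, O4, C3 and the methylene of the difluoromethyl side. The allyl chain now ends in the alkene with C5 as its methylene end. O4 links C2 to B6, which carries three oxygens and no carbon.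

Only the level of the energy changes: the geometries are those of B3LYP-D3(BJ)/def2-SVP; electronic energies in the gas phase are used throughout; each reaction energy is taken between the separate, relaxed molecules of the two sides. This step's reaction energy reads -46.5 kcal/mol at M06-2X/def2-TZVP and -43.6 kcal/mol at ωB97M-V/def2-TZVP, a shift of +2.9 kcal/mol. Within the class, over 98 counted steps, the same change of level shifts the reaction energy by +2.6 kcal/mol in the median, by +2.1 kcal/mol to +3.1 kcal/mol in eight of ten; this step is among those counted and lies inside that span. For a further step in this class, the reaction energy at ωB97M-V/def2-TZVP is estimated as the one at M06-2X/def2-TZVP plus 2.6 kcal/mol, usually to within 0.5 kcal/mol, that span's farthest reach from its median; what the margin covers is the shift's spread among the counted steps, not the error of either level. Worked on this step, -46.5 kcal/mol plus 2.6 kcal/mol makes -43.9 kcal/mol, where ωB97M-V/def2-TZVP gives -43.6 kcal/mol; 0.3 kcal/mol apart, inside the margin.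

How often such an estimate holds was counted on some computed cases of the class; for further cases it may hold less often.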